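What has to be known about `C1(Cc2ccccc2)CC[N:7](CC(=C)C(c2ccc(cc2)[N+](=O)[O-])=O)CC1.[CH3:4][Br:6]>>C=C(C[N@+:7]1([CH3:4])CC[C@@H](Cc2ccccc2)CC1)C(=O)c1ccc([N+](=O)[O-])cc1.[Br-:6]` before any number is seen? The forecaster's first thought was that N7 would attack C4 and that bromide would leave. The forecaster reasoned that charge should separate between the two partners. It judged that nothing around them would ease those developing charges and that this should push the barrier up.

What should ease the step? The forecaster expected help from bromide as a good leaving group and from a weak carbon-bromine bond. It expected C4 to be open to attack as a small methyl centre. It thought that the three carbon substituents on N7 would help that atom hold positive charge. The forecaster argued that the large substrate should also offer polarizability.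

What should work against it? The forecaster reasoned that the side chain bearing the ketone would pull electron density from N7 and slightly reduce its nucleophilicity. It thought that the piperidine ring and its substituent would add a small penalty at N7. It reasoned that some stabilisation of the bound partners would be lost at the transition state. The forecaster weighed these and guessed a single value for the barrier.

The forecaster then turned to the two changing bonds. It expected C4-Br6 to be stretched past its normal length. It expected N7-C4 to be longer than a finished ammonium bond and thought that the groups on N7 would keep it from shortening further.

Now the calculation has to answer each of these questions. The drawing shows a displacement of halide from an alkyl halide by a tertiary amine. Energies and coordinates were computed with OrbMol v2, which is a neural network potential. One convention is needed before any height can be read: values are gas-phase electronic energy, measured from the two partners' complex, where nothing else is named.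

What is the barrier? The computation shows a barrier of 30.5 kcal/mol. The blind forecast of 17.0 kcal/mol for the barrier lies 13.5 kcal/mol under the calculated value. One initial conformer stands behind the barrier.

Which reference lengths are needed to judge the bonds? There are two of them: C4-Br6 measuring 1.94 Å at the reactant end and N7-C4 measuring 1.50 Å at the product end of the path.

How strong are the two bonds at the saddle point? One definition belongs here: GFN2-xTB provided charges and Wiberg bond orders. The calculation assigns an N7-C4 bond order of 0.34 in the transition state and a C4-Br6 bond order of 0.61.

And what are the lengths in that same picture? The computed structure shows N7-C4 at 2.02 Å at the transition state. The guess of 2.08 Å for N7-C4 is 0.06 Å longer than the calculated value. For the bond to bromine, the computed geometry has C4-Br6 at 2.41 Å in the transition state. The forecast of 2.50 Å for C4-Br6 is 0.09 Å longer than the calculated value. The potential imitates ωB97M-V/def2-TZVPD.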